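On the left of `[CH3:5][OH:6].CC(C)[CH:4]=[O:9]>>[CH2:5]=[O:6].CC(C)[CH2:4][OH:9]` stand two small molecules, and the groups around the reacting atoms can be read straight off the drawing. `[CH3:5][OH:6]` is methanol: C5 carries three hydrogens, one of them named H5, and its only other neighbour is the oxygen O6, which carries H6. `CC(C)[CH:4]=[O:9]` is isobutyraldehyde: C4 is the aldehyde carbon, double-bonded to O9, with one hydrogen of its own and an isopropyl group as its one carbon neighbour. O9 has C4 as its sole neighbour. The carbon next to C4 is a branching point, carrying one hydrogen and two methyl groups.

As drawn, from left to right, this step is an uncatalysed transfer of two hydrogens from an alcohol to a carbonyl group.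

Follow the two named hydrogens through the drawing. H5 moves from C5 to C4, and H6 moves from O6 to O9. That puts four bonds to hydrogen in play. On the methanol side, H5-C5 breaks and O6-H6 breaks. On the aldehyde side, H5-C4 forms and H6-O9 forms. So two bonds form and two break, and each of the two moving hydrogens is involved in one of each.

The two carbon-oxygen bonds stay in place and change their order in the same step: C5-O6 rises to a double bond, and C4-O9 drops to a single bond. C4 and C5 are joined to each other neither on the left nor on the right, and the carbon skeleton of each molecule stays as drawn. The isopropyl group stays on C4 throughout, and the two methyl groups stay on the branching carbon.

On the right, `[CH2:5]=[O:6]` is formaldehyde: C5 is left with two hydrogens, and O6 has none. `CC(C)[CH2:4][OH:9]` is isobutanol: C4 now carries two hydrogens, the former H5 among them, along with the isopropyl group and O9, and O9 carries the former H6 as part of a hydroxyl group. The oxygen that began on the aldehyde is now the alcohol oxygen, and the oxygen that began on the alcohol is now the aldehyde oxygen. Both sides of the arrow hold one alcohol and one aldehyde.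

Energies are electronic, at B3LYP-D3(BJ)/def2-SVP in the gas phase, counted from the complex of the two partners; how far a bond has come means the share made of its change in Wiberg bond order between the path's two ends. 32.4 kcal/mol up to the saddle point, +7.8 kcal/mol from end to end of the path. At the saddle point H5-C4 measures 1.35 Å (bond order 0.46), H6-O9 measures 1.17 Å (bond order 0.46), H5-C5 measures 1.34 Å (bond order 0.48) and O6-H6 measures 1.21 Å (bond order 0.41). At the saddle point the four forming and breaking bonds have come 51% of their way on the mean; its class, 40 steps computed alike, has a median of 51%, with eight of ten from 47% to 54%: this step lies inside that span. These steps split at their median reaction energy, +5.8 kcal/mol: the less uphill half has its saddle points at a median of 50%, the other half at 53%: in this class the bonds have come less far at the saddle points of the less uphill steps; this step is of the more uphill half. Three classes computed alike, in the order of their median reaction energies, each with that median and with the median of how far the bonds have come at its saddle points: 102 steps of the kind a [4+2] cycloaddition of an alpha-oxoketene with an alkyne to a 4H-pyran-4-one: -58.8 kcal/mol, 24%; 124 steps of the kind a transfer of two hydrogens from formic acid to a carbonyl group, drawn as one step: -17.4 kcal/mol, 42%; this step's own class, 40 steps: +5.8 kcal/mol, 51%. On a next step of this step's class allow for 4 points to either side of the class's median: eight of ten or more of its steps lie within that; less far the less uphill that next step is.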